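Here is my step, `N#C[C:5]1=[C:4](C#N)[C@:7]2(c3cc(F)cc(F)c3)[CH:2]=[CH:8][C@H:3]1[CH2:9][CH2:10]2>>N#C[c:5]1[c:4](C#N)[c:7](-c2cc(F)cc(F)c2)[cH:2][cH:8][cH:3]1.[CH2:9]=[CH2:10]`: how high is its barrier, and what does its transition state look like?

Start with what the forecaster thought on seeing only these structures: the bridge of C9 and C10 should leave as ethylene, and the ring left behind should become an arene. The step drawn here, read from left to right, is a retro-Diels-Alder loss of an alkene from a bicyclooctadiene to an arene.

Take the drawing slowly before any talk of energy. C3 carries one hydrogen and is bonded to C5, C8 and C9. C7 carries the aryl group with its two fluorine atoms and is bonded to C4, C2 and C10. C4 and C5 each bear a cyano group and share a double bond. C2 and C8 share the other double bond of the six-membered ring, whose atoms are C2, C8, C3, C5, C4 and C7. C9 and C10 are two methylene carbons that link C3 to C7. So C7-C10 and C3-C9 are the two bonds that break, and C9-C10 rises to a double bond.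

With that picture in hand, you can follow the forecast step by step. The forecaster reasoned that stretching two single bonds at once would be the main cost of the step. It reasoned that the developing arene ring would lower that cost, with help from the cyano groups and the aryl group. Those opposing effects were expected to settle the height of the barrier.

Next came the two bonds that break. The forecaster argued that they would stretch unequally. The forecaster reasoned that quaternary C7 with its aryl group would stabilise partial radical or cationic character better than tertiary C3. C7-C10 was therefore expected to be the longer of the two at the transition state. The forecaster assumed that the step would be strongly exothermic, and it concluded that the transition state would be early.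

Now we leave the forecast and turn to the calculation. One convention comes before any energy: unless something else is named, an energy here is an electronic energy at M06-2X/def2-TZVP on geometries from B3LYP-D3(BJ)/def2-SVP in the gas phase, and a barrier is counted from the minimum at the reactant end of the path. The saddle point on this path has a single imaginary frequency of 567i cm-1. The path has a single stage.

Your question about height comes next. For the climb, the calculation gives a barrier of 33.4 kcal/mol in electronic energy above the minimum at the reactant end of the path at M06-2X/def2-TZVP//B3LYP-D3(BJ)/def2-SVP in the gas phase. The blind forecast of 33.0 kcal/mol for the barrier in electronic energy above the minimum at the reactant end of the path at M06-2X/def2-TZVP//B3LYP-D3(BJ)/def2-SVP in the gas phase was 0.4 kcal/mol too low, which counts as a hit. The balance of the whole step comes to a reaction energy of -3.6 kcal/mol in electronic energy between the minima at the two ends of the path at M06-2X/def2-TZVP//B3LYP-D3(BJ)/def2-SVP in the gas phase. At this level, the product end of the path lies higher in energy than the forecast of a strongly exothermic step would put it.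

Now for the shape of the saddle point, beginning with the two bonds that break. The optimised reactant has C7-C10 measuring 1.58 Å at the reactant end of the path and C3-C9 measuring 1.57 Å. The saddle point then has C7-C10 measuring 2.19 Å at the transition state. The forecast of 2.35 Å for C7-C10 was 0.16 Å too long. The other bridge bond stands with C3-C9 measuring 2.01 Å. The forecast of 2.15 Å for C3-C9 was 0.14 Å too long, which counts as a hit. C3-C9 at the transition state, 2.01 Å, is shorter than C7-C10, 2.19 Å.

Lengths are one view of these bonds, and bond orders give a second one. The bond orders are of Wiberg's kind, in the IAO basis and the charges are IAO charges, at B3LYP-D3(BJ)/def2-SVP. The two bridge bonds carry a C7-C10 bond order of 0.43 at the transition state and a C3-C9 bond order of 0.52. At C7, the ring bonds show a C7-C4 bond order of 1.16 and a C7-C2 bond order of 1.18. At C3, the ring bonds show a C5-C3 bond order of 1.15 and a C3-C8 bond order of 1.18. The two drawn double bonds of the ring carry a C4-C5 bond order of 1.48 and a C8-C2 bond order of 1.68. Between the bridge carbons stands a C9-C10 bond order of 1.41.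

The motion across the saddle point has its own share-out. C7-C10 makes up 32% of the stretching of the two breaking bonds in the imaginary mode, and C3-C9 makes up 68% of the stretching of the two breaking bonds in the imaginary mode.

That leaves the last part of your question, the position of the transition state on the path. C7-C10 has covered 55% of the way to its product bond order at the transition state, and C3-C9 has covered 46% of the way to its product bond order. The two breaking bonds have made 50% of their change in bond order on average. The blind forecast that the transition state would be early does not hold: the transition state is central.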